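`CC/[C:3]([CH3:2])=[CH:5]/[CH:8]=[O:9]>>CC[C:3](=[CH2:2])/[CH:5]=[CH:8]\[OH:9]`

`Fc1cccc(/[C:3]([CH3:2])=[CH:5]/[CH:8]=[O:9])c1>>Fc1cccc([C:3](=[CH2:2])/[CH:5]=[CH:8]\[OH:9])c1`

Taken from left to right as drawn, the one reaction is a [1,5] sigmatropic shift of hydrogen from a methyl group, cis to the carbonyl group, to the oxygen of an enone or enal, giving a dienol and so is the other.

Both reactions have the same labelled chain of atoms: C2, C3, C5, C8 and O9, with the former H2 as the one hydrogen that changes partner. On the left-hand side of each stands an enal, with the aldehyde group C8 and O9 at one end and the methyl carbon C2, carrying H2, on C3 at the other. On the right-hand side of each stands a dienol, with a hydroxyl group on C8 and C2 as a methylene end. The right-hand side has the new bond H2-O9, and H2-C2 is gone. C2-C3 and C5-C8 are drawn single on the left-hand side and double on the right-hand side; C3-C5 and C8-O9 are drawn double on the left-hand side and single on the right-hand side. One group is changed from one reaction to the other: the ethyl member has an ethyl group on C3, the 3-fluorophenyl member a 3-fluorophenyl group. On both sides that group stands directly on C3, an atom whose bonds change. In the 3-fluorophenyl member the fluorine stands on the ring, meta to the carbon bonded to C3, and none of the atoms whose bonds change carries it.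

In the solvent model no structure is relaxed again: reactants and products stand as optimised in the gas phase; which member has the lower, that is the more negative, reaction energy is said only for differences above 1.0 kcal/mol; the reaction energies compared are electronic ones, from the single level B3LYP-D3(BJ)/def2-SVP; a reaction energy is, for both members, the difference between the reactant and the product, each at its lowest located minimum, left-hand side subtracted from right-hand side.

The reaction energies in the gas phase are 10.7 kcal/mol (the ethyl member) and 8.9 kcal/mol (the 3-fluorophenyl member), so that the 3-fluorophenyl member lies 1.8 kcal/mol lower.

In a conductor-like polarizable continuum model of toluene the ethyl member shows a reaction energy of 11.0 kcal/mol, the 3-fluorophenyl member one of 9.4 kcal/mol: a difference of 1.6 kcal/mol, and the 3-fluorophenyl member lies lower.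

On paper, the 3-fluorophenyl member's reaction forwards and the ethyl member's backwards add up to an exchange, whose energy is the 3-fluorophenyl member's reaction energy less the ethyl member's.

Between the gas phase and the conductor-like model of toluene the shifts in reaction energy are +0.3 kcal/mol for the ethyl member, +0.5 kcal/mol for the 3-fluorophenyl member; the difference reads -1.8 kcal/mol in the gas phase and -1.6 kcal/mol in the conductor-like model of toluene and so changes by 0.2 kcal/mol.

The count for this class covers 75 pairs built from 67 reactions: signs aside, the median is 0.3 kcal/mol for a reaction energy's shift and 0.1 kcal/mol for a difference's change, and 0.3 kcal/mol bounds the change in eight pairs out of ten; a lower member is named in the gas phase in 44 pairs; in the conductor-like model of toluene that member stays lower in 42, gives way in none, and the call is too close in 2; that count includes this pair.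

Given a further pair from this class, carry the difference in the gas phase over unchanged; eight times out of ten the difference in the conductor-like model of toluene lies within 0.3 kcal/mol of that; of the 44 ranked pairs the ranking survives in 42; for a single reaction energy the median shift is 0.3 kcal/mol, two times the difference's 0.1 kcal/mol or more; the accuracy of the continuum model is not what these counts test.

Held against that rule, this pair's difference changes by 0.2 kcal/mol, within the rule's 0.3 kcal/mol; in the gas phase as in the conductor-like model of toluene, the lower reaction energy belongs to the 3-fluorophenyl member.

How often such an estimate holds was counted on some computed cases of the class; for further cases it may hold less often.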